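`[Br-:7].C[CH:2](C)[CH2:1][Br:5]`

The substrate `C[CH:2](C)[CH2:1][Br:5]` carries its bromine Br5 on the methylene carbon C1. The neighbouring carbon C2 bears two methyl groups and the single hydrogen H2. The other partner is a bare bromide ion, Br7. In the step, Br7-H2 forms, H2-C2 breaks, C1-Br5 breaks, and C2-C1 rises to a double bond; the products are `Br`, `C=C(C)C` and a second bromide ion. The transition state has the anti shape.

What would one expect for the energies from the structures alone? The forecaster reasoned that bromide is a very weak base, so that pulling a hydrogen from an unactivated carbon would cost a great deal. It reasoned that an anion stands on both sides, so that the effect of the polar medium on the charge should roughly cancel. The reaction energy was then expected to rest on the two bonds lost against the two gained, with a net cost that the methyl groups on the alkene should soften. The barrier was expected to lie well above that cost, since both breaking bonds were thought to be substantially broken at the saddle point.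

A convention is needed at this point: energies are given in electronic energy at ωB97M-V/def2-TZVP//B3LYP-D3(BJ)/ma-def2-SVP (with p functions on hydrogen) in a conductor-like polarizable continuum model of acetonitrile, unless something else is named, and a barrier is counted from the separated molecules; the geometries were optimised in that medium too. For the saddle point the calculation finds a barrier in electronic energy above the separated molecules at ωB97M-V/def2-TZVP//B3LYP-D3(BJ)/ma-def2-SVP (with p functions on hydrogen) in a conductor-like polarizable continuum model of acetonitrile that comes to 26.2 kcal/mol. The blind forecast of 30.0 kcal/mol for the barrier in electronic energy above the separated molecules at ωB97M-V/def2-TZVP//B3LYP-D3(BJ)/ma-def2-SVP (with p functions on hydrogen) in a conductor-like polarizable continuum model of acetonitrile was 3.8 kcal/mol too high. Between the two sides stands an 18.6 kcal/mol reaction energy in electronic energy between the separate, relaxed molecules of the two sides at ωB97M-V/def2-TZVP//B3LYP-D3(BJ)/ma-def2-SVP (with p functions on hydrogen) in a conductor-like polarizable continuum model of acetonitrile. On this second quantity, the blind forecast of 17.0 kcal/mol for the reaction energy in electronic energy between the separate, relaxed molecules of the two sides at ωB97M-V/def2-TZVP//B3LYP-D3(BJ)/ma-def2-SVP (with p functions on hydrogen) in a conductor-like polarizable continuum model of acetonitrile was 1.6 kcal/mol too low, which counts as a hit.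

What becomes of the same saddle point in another kind of energy? Zero-point energy is the vibrational energy that a molecule keeps even in its lowest vibrational state. As to this correction, going from electronic energy to electronic energy with zero-point energy at B3LYP-D3(BJ)/ma-def2-SVP (with p functions on hydrogen) in a conductor-like polarizable continuum model of acetonitrile lowers the barrier, counted from the separated molecules, by 4.6 kcal/mol. The next kind is enthalpy, and going from electronic energy to enthalpy at B3LYP-D3(BJ)/ma-def2-SVP (with p functions on hydrogen) in a conductor-like polarizable continuum model of acetonitrile lowers the barrier, counted from the separated molecules, by 4.3 kcal/mol. For the harmonic free energy, going from electronic energy to free energy (harmonic, 1 atm) at B3LYP-D3(BJ)/ma-def2-SVP (with p functions on hydrogen) in a conductor-like polarizable continuum model of acetonitrile moves the barrier, counted from the separated molecules, by 0.9 kcal/mol, which counts as about the same. With the low modes treated separately, going from electronic energy to free energy (low modes after Grimme, 1 atm) at B3LYP-D3(BJ)/ma-def2-SVP (with p functions on hydrogen) in a conductor-like polarizable continuum model of acetonitrile raises the barrier, counted from the separated molecules, by 1.9 kcal/mol. A change of the standard state leaves a barrier in free energy (harmonic, 1 M) above the separated molecules at ωB97M-V/def2-TZVP//B3LYP-D3(BJ)/ma-def2-SVP (with p functions on hydrogen) in a conductor-like polarizable continuum model of acetonitrile that comes to 25.2 kcal/mol.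

From where is the barrier counted? Two partners offer a second starting point for the count. Taken from there, the computed structures yield a barrier in electronic energy above the complex of the two partners at ωB97M-V/def2-TZVP//B3LYP-D3(BJ)/ma-def2-SVP (with p functions on hydrogen) in a conductor-like polarizable continuum model of acetonitrile that comes to 28.1 kcal/mol. At the level of the geometries, counted from the complex of the two partners the barrier in electronic energy at B3LYP-D3(BJ)/ma-def2-SVP (with p functions on hydrogen) in a conductor-like polarizable continuum model of acetonitrile is 1.2 kcal/mol higher than counted from the separated molecules. One caution: in a basis of this size each partner borrows the other's basis functions once the two are close, which lowers the complex and the transition state by a few kcal/mol against the separated molecules (basis-set superposition).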